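Take the structures first, here as the whole reaction: `CS(=O)(=O)[N:5]=[N+:7]=[N-:2].C[C:3]1=[CH:4]CCC1=O>>CS(=O)(=O)[N:5]1[N:7]=[N:2][C@@:3]2(C)C(=O)CC[C@@H:4]12`. On the azide, N5 carries the methanesulfonyl group, N7 stands in the middle of the chain and N2 is its free end. In the ring, C3 carries a methyl group and stands next to the ketone carbon, while C4 carries one hydrogen and a ring methylene group. Which bonds must form? N5-C4 and N2-C3 are the two new bonds, and the reacting atoms form a ring of five atoms at the transition state.

As drawn, from left to right, this step is a 1,3-dipolar cycloaddition of an azide to an alkene.

How high is the barrier of this step? And which number do you quote, when one saddle point can carry several?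

The level is ωB97M-V/def2-TZVP//B3LYP-D3(BJ)/def2-SVP in the gas phase, the energies are given in electronic energy and a barrier is counted from the separated molecules, unless something else is named. Start with the bare electronic energy: the calculation finds a barrier of 19.5 kcal/mol at ωB97M-V/def2-TZVP//B3LYP-D3(BJ)/def2-SVP in the gas phase, in electronic energy, above the separated molecules. Bring in zero-point energy and you have a barrier of 20.7 kcal/mol at ωB97M-V/def2-TZVP//B3LYP-D3(BJ)/def2-SVP in the gas phase, in electronic energy with zero-point energy, above the separated molecules. What about enthalpy? Here the climb comes out as a barrier of 20.1 kcal/mol at ωB97M-V/def2-TZVP//B3LYP-D3(BJ)/def2-SVP in the gas phase, in enthalpy, above the separated molecules. Now free energy, where you meet a barrier of 34.5 kcal/mol at ωB97M-V/def2-TZVP//B3LYP-D3(BJ)/def2-SVP in the gas phase, in free energy (harmonic, 1 atm), above the separated molecules.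

What do low modes add to the story? The treatment after Grimme gives each vibration an entropy between that of a harmonic oscillator and that of a free rotor, closer to the rotor the softer the vibration, while zero-point energy and enthalpy stay harmonic. With it you read a barrier of 34.9 kcal/mol at ωB97M-V/def2-TZVP//B3LYP-D3(BJ)/def2-SVP in the gas phase, in free energy (low modes after Grimme, 1 atm), above the separated molecules.

Next, the standard state. The harmonic treatment now gives a barrier of 32.6 kcal/mol at ωB97M-V/def2-TZVP//B3LYP-D3(BJ)/def2-SVP in the gas phase, in free energy (harmonic, 1 M), above the separated molecules. With the low modes after Grimme you have a barrier of 33.0 kcal/mol at ωB97M-V/def2-TZVP//B3LYP-D3(BJ)/def2-SVP in the gas phase, in free energy (low modes after Grimme, 1 M), above the separated molecules.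

From where is all this counted? Move the starting point and the calculation shows a barrier of 27.1 kcal/mol at ωB97M-V/def2-TZVP//B3LYP-D3(BJ)/def2-SVP in the gas phase, in electronic energy, above the complex of the two partners. Counted from the complex of the two partners the barrier in electronic energy at B3LYP-D3(BJ)/def2-SVP in the gas phase is 11.2 kcal/mol higher than counted from the separated molecules. The depth of the complex is no sharp number here: in a double-zeta basis close partners borrow each other's basis functions, and that lowers both the complex and the transition state by a few kcal/mol against the separated molecules. In free energy, the same starting point carries a barrier of 29.4 kcal/mol at ωB97M-V/def2-TZVP//B3LYP-D3(BJ)/def2-SVP in the gas phase, in free energy (harmonic, 1 M), above the complex of the two partners.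

Where does the step lead?

The path shows a -11.8 kcal/mol reaction energy at B3LYP-D3(BJ)/def2-SVP in the gas phase, in electronic energy, between the minima at the two ends of the path.

The step has a -16.5 kcal/mol reaction energy at ωB97M-V/def2-TZVP//B3LYP-D3(BJ)/def2-SVP in the gas phase, in electronic energy, between the minima at the two ends of the path.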